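I start at the reactant end, with two separate partners and no bond between them. I write the reaction down and read it atom by atom: `C[O-:6].CO[C:2](=O)/[CH:5]=[CH:8]/[N:3](C)C>>CO/[C:2]([O-])=[CH:5]\[C@@H:8]([O:6]C)[N:3](C)C`.

The left side first. The small anion has one oxygen, O6, and O6 carries the negative charge. A methyl group is its only neighbour. The larger partner is an ester. C2 is the ester carbon, with a carbonyl oxygen and a methoxy group on it. C5 is joined to C2. C8 is joined to C5 by a double bond. N3 stands on C8 and bears two methyl groups.

Now the right side. O6 is bonded to C8, and that is the one new bond: O6-C8 forms. C8-C5 drops to a single bond. C5-C2 rises to a double bond, and the carbonyl bond on C2 drops to a single bond. The negative charge is drawn on the former carbonyl oxygen on C2. The methoxy group is still on C2, and N3 is still on C8. C8 now has four different neighbours: O6, N3, C5 and its hydrogen. The charge count is easy to check. There is one negative charge on the left and one on the right.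

That settles what the drawing tells me.

As drawn, from left to right, this step is a conjugate addition to an unsaturated carbonyl compound.

Next I follow the path, and I fix my conventions. Read every energy as electronic energy at B3LYP-D3(BJ)/ma-def2-SVP (with p functions on hydrogen) in a conductor-like polarizable continuum model of dimethyl sulfoxide unless the sentence names something else, and every barrier as measured from the complex of the two partners; the geometries were optimised in that medium too. By bond order is meant the Wiberg bond order in the IAO basis, by charge the IAO charge.

The atoms I watch are O6 and C8. 26% into the stretch of the path in which the bonds change, the electronic energy at B3LYP-D3(BJ)/ma-def2-SVP (with p functions on hydrogen) in a conductor-like polarizable continuum model of dimethyl sulfoxide stands at 5.5 kcal/mol above the complex of the two partners; O6-C8 is 2.57 Å long (bond order 0.08).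

Where does O6-C8 reach half of its change? O6-C8 reaches half of its change at 73% of the stretch of the path in which the bonds change.

Where does the transition state lie? The transition state comes at 77% of that stretch.

How high is it? The calculation finds a 10.2 kcal/mol barrier above the complex of the two partners, in electronic energy at B3LYP-D3(BJ)/ma-def2-SVP (with p functions on hydrogen) in a conductor-like polarizable continuum model of dimethyl sulfoxide. Beside it stands a 5.6 kcal/mol barrier above the complex of the two partners, in electronic energy at ωB97M-V/def2-TZVP//B3LYP-D3(BJ)/ma-def2-SVP (with p functions on hydrogen) in a conductor-like polarizable continuum model of dimethyl sulfoxide.

How far has the bond change come at that saddle point? Judged by how far the bond change has come at the transition state, 56% (under 40% early, over 60% late), the transition state is central; the per cent of the stretch says where it lies on the way, which is another measure.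

I note the overall shape and move on. Along the path the bonds change in one stage.

Back to O6 and C8, at the last point I follow. 100% into the stretch of the path in which the bonds change, the electronic energy at B3LYP-D3(BJ)/ma-def2-SVP (with p functions on hydrogen) in a conductor-like polarizable continuum model of dimethyl sulfoxide stands at 7.2 kcal/mol above the complex of the two partners; O6-C8 is 1.54 Å long (bond order 0.77). For this step the calculation gives a reaction energy of 6.2 kcal/mol between the minima at the two ends of the path, in electronic energy at B3LYP-D3(BJ)/ma-def2-SVP (with p functions on hydrogen) in a conductor-like polarizable continuum model of dimethyl sulfoxide. This step's reaction energy is better taken from ωB97M-V/def2-TZVP, which on the same geometries gives -2.1 kcal/mol. In electronic energy the step is therefore downhill, not uphill.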